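Student: How does this reaction run, and how high is its barrier: `C[OH:1].O[C:6]#[N:5]>>C[O:1]/[N:5]=[CH:6]/O`?

Tutor: Let us begin with what is drawn. Take the left side. In `C[OH:1]` the oxygen O1 carries a methyl group and the hydrogen H1. In `[N:5]#[C:6]O` the carbon C6 carries a hydroxy group and is joined to N5 by a triple bond, and N5 has no other neighbour. The reacting atoms are therefore four: O1 and H1 from one partner, C6 and N5 from the other. Now the right side. In `C[O:1]/[N:5]=[CH:6]/O` O1 keeps its methyl group and is bonded to N5, while the former H1 sits on C6 next to the hydroxy group. As a list, H1-C6 forms, O1-N5 forms and O1-H1 breaks, and C6-N5 is drawn triple on the left and double on the right. At the transition state the reacting atoms form a ring of four atoms.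

What would one expect from these structures alone? A forecaster pictured all the bond changes sharing one cyclic transition state, so it expected a path through a single saddle. The carbon of a cyano group should be the electrophilic end, and the nitrogen should carry the lone pair. The natural pairing would then put the oxygen on carbon and the hydrogen on nitrogen. The forecaster reasoned that this step would run against that pairing. The forecaster argued that the lone pair of the hydroxy group would feed the triple bond and leave C6 still less willing to accept a hydrogen. It expected this mismatch to add to the cost of a cyclic addition with a bridging hydrogen. The forecaster expected the contact between O1 and N5 to develop through the nitrogen lone pair, and it expected O1-N5 to run ahead of H1-C6. It thought the product would be only moderately stabilised relative to the partners, so it expected a central transition state.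

Now let us turn to the calculation, and I need to fix two conventions. In what follows, unless something else is named, an energy here is an electronic energy at B3LYP-D3(BJ)/def2-SVP in the gas phase, and a barrier is counted from the complex of the two partners. Likewise, by bond order is meant the Wiberg bond order in the IAO basis, by charge the IAO charge.

Begin with the overall form of the path. The blind forecast that the path would run in one stage holds: the path has a single stage.

Where on that path is the summit? The transition state comes at 67% of the stretch of the path in which the bonds change. Keep your eye on the three bonds around the ring, the two that are forming and the one that is breaking. 67% into the stretch of the path in which the bonds change, the electronic energy at B3LYP-D3(BJ)/def2-SVP in the gas phase stands at 73.9 kcal/mol above the complex of the two partners; H1-C6 is 1.61 Å long (bond order 0.31), O1-N5 is 1.60 Å long (0.78), O1-H1 is 1.09 Å long (0.55).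

How high is that summit, then? The calculation arrives at a barrier in electronic energy above the complex of the two partners at B3LYP-D3(BJ)/def2-SVP in the gas phase that comes to 73.9 kcal/mol. Beside it stands a barrier in electronic energy above the complex of the two partners at ωB97M-V/def2-TZVP//B3LYP-D3(BJ)/def2-SVP in the gas phase that comes to 75.3 kcal/mol. On the height of the climb, the blind forecast of 52.0 kcal/mol for the barrier in electronic energy above the complex of the two partners at B3LYP-D3(BJ)/def2-SVP in the gas phase came out 21.9 kcal/mol too low.

Next comes the place of the saddle among the bond changes. The blind forecast that the transition state would be central holds: judged by how far the bond changes have come, the transition state is central.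

Do the bonds change together or one after the other? Take the two new bonds as a pair. O1-N5 is half changed at 40% of the stretch of the path in which the bonds change, and H1-C6 is half changed at 73% of that stretch. The blind forecast that O1-N5 would change before H1-C6 along the path holds: along the path H1-C6 lags behind O1-N5. Then take the bond that breaks. O1-H1 is half changed at 74% of the stretch of the path in which the bonds change, and along the path O1-H1 lags behind O1-N5.

Now go on past the summit and look again at the two bonds to H1, with O1-N5 beside them. 97% into the stretch of the path in which the bonds change, the electronic energy at B3LYP-D3(BJ)/def2-SVP in the gas phase stands at 34.8 kcal/mol above the complex of the two partners; H1-C6 is 1.12 Å long (bond order 0.87), O1-N5 is 1.55 Å long (0.92), O1-H1 is 1.75 Å long (0.05).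

At 97% of that stretch the path is not yet at its end: the energy there lies 24.6 kcal/mol above the minimum at the product end of the path. The step carries a reaction energy of 10.2 kcal/mol in electronic energy between the minima at the two ends of the path at B3LYP-D3(BJ)/def2-SVP in the gas phase. At this level, and counted from the complex of the two partners, the forecast of a moderately stabilised product does not hold: the step is uphill.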